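Start with what the drawing shows. The first reactant, `[CH2:8]=[N+:2]=[N-:4]`, is a three-atom chain: the methylene carbon C8, the central nitrogen N2 with a formal positive charge, and the terminal nitrogen N4 with a formal negative charge. C8 carries only hydrogens. The second reactant, `[CH4:9]`, is methane: C9 bears H9 and three further hydrogens, with no other group anywhere near. The product `[H]/N=N\CC` is one molecule, an ethyl group on a nitrogen-nitrogen double bond whose outer nitrogen holds a hydrogen.

Bookkeeping between the two pictures: N4-H9 forms, C8-C9 forms, C9-H9 breaks. In the drawing C8-N2 drops to a single bond. The reacting atoms N4, N2, C8, C9 and H9 make a ring of five atoms at the transition state.

What would one say with the structures alone? The forecaster reasoned that methane offers no help, since its bond to hydrogen was thought to be strong and unpolarised. It reasoned that nothing next to C9 could stabilise a developing charge or radical there. The forecaster judged the diazo carbon a weak nucleophile toward such a bond, and it expected a high barrier from that. For the geometry, the forecaster pictured the hydrogen transfer as the more developed event, with C9-H9 expected to be clearly stretched. The carbon-carbon contact should still be long, the forecaster argued, since two unreactive carbons would join less readily than a light hydrogen moves. By change in bond order, C9-H9 was expected to be further along than C8-C9.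

The RGD1 data set reports no path followed from this saddle point at a DFT level; it assigned the saddle point to this reaction with a trained classifier. The saddle point and the energies are the set's: electronic energies at B3LYP-D3/TZVP in the gas phase, each side as the set optimised it, each molecule on its own. Ours, at B3LYP-D3(BJ)/def2-SVP on the set's geometries, are the bond orders (Wiberg, IAO basis) and the IAO charges.

Geometry comes next. The optimised saddle point has 1.33 Å for N4-H9 and 2.22 Å for C8-C9 and 1.39 Å for C9-H9 at the transition state. For the breaking bond, the forecast of 1.35 Å for C9-H9 came out 0.04 Å too short, which counts as a hit. The forecast of 2.20 Å for C8-C9 came out 0.02 Å too short, which counts as a hit.

How far has each bond come? On the shares of change: C9-H9 has made 51% of its change in bond order, and C8-C9 has made 43% of its change in bond order. The third one for my notes: N4-H9 has made 52% of its change in bond order. About the comparison of the two: the blind forecast that C9-H9 would be further along than C8-C9 at the transition state has the numbers leaning in its favour: they put C9-H9 ahead, though not by enough on every measure for a firm call. Across all three, the three forming and breaking bonds have made 49% of their change in bond order on average at the transition state, and the transition state is central.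

Now the energies. The calculation finds a barrier above the separate reactants that comes to 60.3 kcal/mol. Regarding that height, the blind forecast of 45.0 kcal/mol for the barrier came out 15.3 kcal/mol too low. The two sides differ by a -4.9 kcal/mol reaction energy. For the way back the set has a reverse barrier above the product that comes to 65.2 kcal/mol.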